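`O=[S:6]1(=O)[CH2:2][C:1](OC(F)(F)F)=[C:5](C(F)(F)F)[CH2:4]1`

A: Start with the ring as drawn. It has five members: S6 carries two oxygens and sits between the methylene carbons C2 and C4. C1 bears the trifluoromethoxy group, C5 bears the trifluoromethyl group, and C1 and C5 share the ring double bond. The step as drawn is `O=[S:6]1(=O)[CH2:2][C:1](OC(F)(F)F)=[C:5](C(F)(F)F)[CH2:4]1>>O=[S:6]=O.FC(F)(F)O[C:1](=[CH2:2])[C:5](C(F)(F)F)=[CH2:4]`.

B: So C2-S6 breaks and C4-S6 breaks, which frees the sulfur with its two oxygens. C2-C1 rises to a double bond, C5-C4 rises to a double bond, and C1-C5 drops to a single bond.

A: The step drawn here, read from left to right, is a cheletropic loss of sulfur dioxide from a 3-sulfolene to a diene.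

B: Then what is open? How high is the saddle point? Does that height change with the kind of energy? From which starting point is it counted? And where does the step lead?

A: We need a convention before any height: unless something else is named, an energy here is an electronic energy at ωB97M-V/def2-TZVP on geometries from B3LYP-D3(BJ)/def2-SVP in the gas phase, and a barrier is counted from the reactant at its lowest located minimum. The calculation gives the step a barrier of 33.2 kcal/mol in electronic energy above the reactant at its lowest located minimum at ωB97M-V/def2-TZVP//B3LYP-D3(BJ)/def2-SVP in the gas phase.

B: That is the bare electronic energy. What comes next?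

A: Zero-point energy, the vibrational energy that a molecule keeps even at absolute zero. With this term the step has a barrier of 31.0 kcal/mol in electronic energy with zero-point energy above the reactant at its lowest located minimum at ωB97M-V/def2-TZVP//B3LYP-D3(BJ)/def2-SVP in the gas phase. For the shift itself, going from electronic energy to electronic energy with zero-point energy at B3LYP-D3(BJ)/def2-SVP in the gas phase lowers the barrier, counted from the reactant at its lowest located minimum, by 2.1 kcal/mol.

B: And the enthalpy?

A: Here the step shows a barrier of 31.3 kcal/mol in enthalpy above the reactant at its lowest located minimum at ωB97M-V/def2-TZVP//B3LYP-D3(BJ)/def2-SVP in the gas phase. As a shift, going from electronic energy to enthalpy at B3LYP-D3(BJ)/def2-SVP in the gas phase lowers the barrier, counted from the reactant at its lowest located minimum, by 1.8 kcal/mol.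

B: Now the free energy.

A: The saddle point stands at a barrier of 31.0 kcal/mol in free energy (harmonic, 1 atm) above the reactant at its lowest located minimum at ωB97M-V/def2-TZVP//B3LYP-D3(BJ)/def2-SVP in the gas phase. The shift runs like this: going from electronic energy to free energy (harmonic, 1 atm) at B3LYP-D3(BJ)/def2-SVP in the gas phase lowers the barrier, counted from the reactant at its lowest located minimum, by 2.2 kcal/mol.

B: What happens when the low modes get their own treatment?

A: The step then has a barrier of 30.9 kcal/mol in free energy (low modes after Grimme, 1 atm) above the reactant at its lowest located minimum at ωB97M-V/def2-TZVP//B3LYP-D3(BJ)/def2-SVP in the gas phase. In shift form, going from electronic energy to free energy (low modes after Grimme, 1 atm) at B3LYP-D3(BJ)/def2-SVP in the gas phase lowers the barrier, counted from the reactant at its lowest located minimum, by 2.3 kcal/mol.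

B: And the standard state?

A: With harmonic modes, the step has a barrier of 31.0 kcal/mol in free energy (harmonic, 1 M) above the reactant at its lowest located minimum at ωB97M-V/def2-TZVP//B3LYP-D3(BJ)/def2-SVP in the gas phase. With the low modes after Grimme, it has a barrier of 30.9 kcal/mol in free energy (low modes after Grimme, 1 M) above the reactant at its lowest located minimum at ωB97M-V/def2-TZVP//B3LYP-D3(BJ)/def2-SVP in the gas phase.

B: The drawn reactant is one molecule, so there are no two partners to separate. Is there another starting point for the count?

A: Yes, and the calculation has a barrier of 33.2 kcal/mol in electronic energy above the minimum at the reactant end of the path at ωB97M-V/def2-TZVP//B3LYP-D3(BJ)/def2-SVP in the gas phase.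

B: Where does the step lead?

A: The step has a reaction energy of 10.9 kcal/mol in electronic energy between the minima at the two ends of the path at ωB97M-V/def2-TZVP//B3LYP-D3(BJ)/def2-SVP in the gas phase.

B: It also has a reaction energy of -1.0 kcal/mol in electronic energy between the minima at the two ends of the path at B3LYP-D3(BJ)/def2-SVP in the gas phase.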